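`Cl[C:9]#[N+:7][N-:4]c1ccccc1.CC(C)[C:2]#[CH:6]`

The ring in which the bonds change has five atoms: C9, N7 and N4 from one reactant, C2 and C6 from the other. The step as drawn is `Cl[C:9]#[N+:7][N-:4]c1ccccc1.CC(C)[C:2]#[CH:6]>>CC(C)[c:2]1[n:4](-c2ccccc2)[n:7][c:9](Cl)[cH:6]1`. As drawn, from left to right, this step is a 1,3-dipolar cycloaddition of a nitrile imine to an alkyne.

Take the left side atom by atom. In `Cl[C:9]#[N+:7][N-:4]c1ccccc1` the chlorine is bonded to C9, and C9 is joined to N7 by a triple bond. N7 carries the formal positive charge and is joined to N4, which carries the formal negative charge and the phenyl group. C9, N7 and N4 thus form a chain of three atoms, with C9 and N4 at its ends. In `CC(C)[C:2]#[CH:6]` the triple bond runs between C2 and C6: C6 is the terminal carbon and carries a hydrogen, while C2 carries the isopropyl group. On the right, in `CC(C)[c:2]1[n:4](-c2ccccc2)[n:7][c:9](Cl)[cH:6]1`, C9-C6 forms and N4-C2 forms, so the chain and the alkyne close into one ring. N4 keeps its phenyl group, C2 its isopropyl group, C9 its chlorine and C6 its hydrogen. The drawing fixes which atoms join. It leaves open the energies along the way and the sequence in which the two contacts develop.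

Energies come next, and unless the sentence names something else, read every energy as electronic energy at B3LYP-D3(BJ)/def2-SVP in the gas phase and every barrier as measured from the complex of the two partners. How high is the barrier? The climb comes out as a 6.4 kcal/mol barrier at B3LYP-D3(BJ)/def2-SVP in the gas phase, in electronic energy, above the complex of the two partners. Beside it stands a 9.6 kcal/mol barrier at ωB97M-V/def2-TZVP//B3LYP-D3(BJ)/def2-SVP in the gas phase, in electronic energy, above the complex of the two partners. Where does the transition state lie? The transition state is reached at 15% of the stretch of the path in which the bonds change.

For the two forming bonds, by bond order is meant the Wiberg bond order in the IAO basis, by charge the IAO charge. The pairs to look at are C9 with C6 and N4 with C2. 25% into the stretch of the path in which the bonds change, the electronic energy at B3LYP-D3(BJ)/def2-SVP in the gas phase stands at 5.1 kcal/mol above the complex of the two partners; C9-C6 is 2.16 Å long (bond order 0.36), N4-C2 is 2.56 Å long (0.20). Do the two bonds change together or one after the other? Along the path C9-C6 changes before N4-C2. At what point of the stretch has each of them made half of its change? C9-C6 has made half of its change by 39% of the stretch of the path in which the bonds change, and N4-C2 has made half of its change by 59% of that stretch.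

The same two pairs, C9 with C6 and N4 with C2, come up again. 99% into the stretch of the path in which the bonds change, the electronic energy at B3LYP-D3(BJ)/def2-SVP in the gas phase stands at 85.0 kcal/mol below the complex of the two partners; C9-C6 is 1.44 Å long (bond order 1.24), N4-C2 is 1.44 Å long (1.16). At 99% of that stretch the path is not yet at its end: the energy there lies 19.8 kcal/mol above the minimum at the product end of the path. For the step as a whole, the calculation gives a -104.8 kcal/mol reaction energy at B3LYP-D3(BJ)/def2-SVP in the gas phase, in electronic energy, between the minima at the two ends of the path.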